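What sits at the reacting atoms in `COc1ccc(/[N:8]=[CH:5]/[CH:2]=[C:4](/C)[CH3:1])cc1>>COc1ccc([NH:8]/[CH:5]=[CH:2]\[C:4](C)=[CH2:1])cc1`? A para-methoxyphenyl group sits on N8, and two methyl groups sit on C4, one of them the C1 methyl that carries H1.

As drawn, from left to right, this step is a [1,5] sigmatropic shift of hydrogen from a methyl group, cis to the imine carbon and facing the lone pair of nitrogen, to the nitrogen of a 1-azadiene, giving a dienamine.

What is each molecule? The molecule on the left is an imine: N8 is double-bonded to C5, and C5 is joined to C2, an alkene carbon that is double-bonded to C4. The molecule on the right is the dienamine, an open chain of four carbons with N8 at the C5 end and a methylene end at C1. Each side holds one molecule, and the two have the same atoms.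

Which bonds are new and which are gone? One bond forms and one breaks: H1-N8 is new on the product side, and H1-C1 is lost from the reactant side.

What happens along the chain between N8 and C1? C5-N8 drops to a single bond. C2-C5 rises to a double bond. C4-C2 drops to a single bond. C1-C4 rises to a double bond.

What do the new double bonds carry as drawn? C1 bears two hydrogens on the product side, where it bore three on the reactant side. Across C2-C5, N8 and C4 stand cis to each other, and C5 and C2 bear one hydrogen each.

Energies, geometries and harmonic frequencies alike come from B3LYP-D3(BJ)/def2-SVP, gas phase; the class is one in which one molecule becomes another; each reaction energy is the difference between the reactant and the product, each at its lowest located minimum: what the product side has, less what the reactant side has.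

For this step the calculation gives a reaction energy of 2.7 kcal/mol in electronic energy and of 3.5 kcal/mol with zero-point energy: its correction is +0.8 kcal/mol.

Zero-point energy is what vibrations hold even at absolute zero; the number of molecules stays the same, so no free motion is traded for vibration: the correction comes from vibrations that have grown stiffer or softer.

Across all classes, over 14,077 computed steps in which one molecule becomes another (none larger than 26 non-hydrogen atoms), the corrections centre on a median of 0.0 kcal/mol, with four in five between -0.9 kcal/mol and +1.8 kcal/mol; so a step of no known class is estimated by its electronic reaction energy unchanged, with 1.8 kcal/mol as the margin.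

For the 71 steps counted in this class alone the correction has a median of +0.9 kcal/mol and spans +0.8 kcal/mol to +1.2 kcal/mol in four cases of five; the step told here stands at the lower end of that range.

The class's rule gives a further step's reaction energy with zero-point energy as its electronic reaction energy plus 0.9 kcal/mol, give or take 0.3 kcal/mol, that range's farthest reach from its median; the margins told here describe the correction's spread, not the reaction energy's accuracy.

Here the rule by the count of molecules leaves 2.7 kcal/mol as it stands, and the calculation gives 3.5 kcal/mol: a gap of 0.8 kcal/mol, inside that rule's margin of 1.8 kcal/mol.

The class's rule on this step: 2.7 kcal/mol plus 0.9 kcal/mol gives 3.6 kcal/mol, 0.1 kcal/mol from the computed 3.5 kcal/mol, inside the class's margin of 0.3 kcal/mol; of the two the class's rule lands nearer.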